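On seeing `C=C(C(=O)/C(=C\C(=O)OC)OC)[C@@H](C)[C:2](=[CH2:5])[O:1][CH2:9][CH:6]=[CH2:7]>>O=C(C(=C)[C@H]([C:2]([CH2:5][CH2:7][CH:6]=[CH2:9])=[O:1])C)/C(=C\C(=O)OC)OC`, the forecaster thought of one cyclic shift through O1, C2, C5, C7, C6 and C9. The step is a Claisen rearrangement of an allyl enol ether.

What do the structures themselves show? In the reactant, C2 carries O1, the methylene carbon C5 and a methine carbon with a methyl group. O1 carries the allyl group through C9. The methine carbon leads on to a carbon with a terminal methylene group, then to a ketone group and a methoxy-bearing unsaturated ester. C9-O1 breaks and C7-C5 forms. O1-C2 becomes double, C2-C5 becomes single, C6-C9 becomes a double bond and C7-C6 drops to a single bond. In the product, C2 is a ketone carbon and C5 is bonded to C7.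

What has to be known before a barrier can be estimated? The forecaster reasoned that C5, C7 and C9 are unsubstituted methylene carbons and should behave like the reacting ends of the parent system. It reasoned that the branched alkyl group on C2 would act as a donor and help the carbon-oxygen cleavage a little. The forecaster judged the dienone and the ester group too remote to exert more than a weak inductive effect. The barrier was therefore expected to come out a little under that of the parent.

And what of the geometry? The forecaster pictured an early, dissociative transition state. It reasoned that C9-O1 should be strongly stretched and that C7-C5 should remain long. It expected the group on C2 to push the breaking bond slightly beyond its length in the parent.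

Values are gas-phase electronic energy, counted from the starting minimum. Behind the coordinates and energies stands OrbMol v2, a neural network potential.

How high is the step? The calculation shows a 31.5 kcal/mol barrier. The blind guess of 27.0 kcal/mol for the barrier lies 4.5 kcal/mol under the calculated value. And what is the energy balance of the step? Here the calculation finds a reaction energy of -21.1 kcal/mol, between the minima at either end. A single starting conformer stands behind the barrier.

Now the bonds at the transition state, beginning with the neighbours of the two that break and form. GFN2-xTB yielded the Wiberg bond orders. Around C2, the saddle point shows a bond order of 1.49 for C2-C5 in the transition structure and a bond order of 1.36 for O1-C2. On the allyl side, the computed structure shows a bond order of 1.36 for C6-C9 and a bond order of 1.55 for C7-C6.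

What of the breaking bond itself? The saddle point carries a bond order of 0.47 for C9-O1. The reactant has a C9-O1 separation of 1.42 Å at the reactant end of the path, and the saddle point has C9-O1 measuring 1.87 Å at the saddle. The forecast of 1.98 Å for C9-O1 is 0.11 Å longer than the calculated value.

That leaves C7-C5. The saddle point carries a bond order of 0.33 for C7-C5. The product has C7-C5 of length 1.53 Å at the end of the path, and the saddle point has C7-C5 measuring 2.23 Å in the transition state. The forecast of 2.32 Å for C7-C5 is 0.09 Å longer than the calculated value. The potential imitates ωB97M-V/def2-TZVPD. To agree with DFT on like steps, the energy of the saddle point was lowered by three tenths of a kcal/mol.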